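A ring of four reacting atoms stands at the saddle point of the step `NC(=O)[CH:7]1[O:5][C:4](=O)[CH2:9]1>>NC(=O)[CH:7]=[CH2:9].O=[C:4]=[O:5]`. The steps of one class all share one pattern of changing bonds between the same elements; in this step a carbon-carbon bond breaks, a carbon-oxygen bond breaks, a carbon-carbon single bond becomes a double bond and a carbon-oxygen single bond becomes a double bond; the members are steps that start from one molecule, taken from two public data sets and computed anew. Of a structure only the changing bonds, and which of them have an atom in common, decide on membership; 9 non-hydrogen atoms is the largest member's size.

What is the starting molecule? It is a lactone, `NC(=O)[CH:7]1[CH2:9][C:4](=O)[O:5]1`, a single molecule with a drawn ring of four members. In that ring C7 is bonded to O5, O5 to C4, C4 to C9 and C9 to C7.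

What sits on these atoms? C4 is the carbonyl carbon of the lactone and carries a doubly bonded oxygen beside its two ring bonds. O5 is the ring oxygen and bears nothing further. C9 is a methylene carbon with two hydrogens. C7 bears one hydrogen and the primary amide group, attached through the amide's carbonyl carbon.

Which bonds are lost? C4-C9 breaks and C7-O5 breaks, in the same step. Both are ring bonds, and they share no atom.

What is new in the products? One molecule becomes two. C7-C9 rises to a double bond in acrylamide, `[CH2:9]=[CH:7]C(N)=O`, where C7 now bears its hydrogen and the amide group and C9 is a methylene end. C4-O5 rises to a double bond in carbon dioxide, `O=[C:4]=[O:5]`, where C4 now bears two doubly bonded oxygens, O5 and the former carbonyl oxygen.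

The two barriers told here count from the minimum at the reactant end of the path; in this class one molecule passes through the saddle point; all at B3LYP-D3(BJ)/def2-SVP, geometries and harmonic frequencies too, as an ideal gas at 298.15 K and 1 atm. Three terms lead from the electronic barrier to the free energy of activation: zero-point energy, thermal enthalpy, and minus the temperature times the entropy, each as a change. In free energy the barrier of this step reads 35.2 kcal/mol, in electronic energy 38.0 kcal/mol: they differ by the correction, -2.8 kcal/mol. One molecule keeps its translation and nearly all its rotation: the entropy term alone comes to -0.5 kcal/mol. 90 of this class's steps give a median correction of -3.5 kcal/mol; their middle four fifths span -4.6 kcal/mol to -2.7 kcal/mol; the step told here lies inside that range. To estimate a further step of this class, take 3.5 kcal/mol off its electronic barrier and expect to be within 1.1 kcal/mol, as for at least four in five counted steps. Applied here the rule yields 34.5 kcal/mol, the calculation 35.2 kcal/mol; that leaves 0.7 kcal/mol, which is inside the margin.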